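In `CS[CH2:9]/[CH:5]=[CH:8]\[CH:7]=[CH2:6]` the carbon C9 bears a methylthio group and the hydrogen H9, and it is joined to C5, the near end of a diene. The chain runs C5, C8, C7 and ends in the methylene carbon C6; the double bond between C5 and C8 is drawn cis, which leaves C9 and C7 on the same side of it. The product `CS/[CH:9]=[CH:5]\[CH:8]=[CH:7]/[CH3:6]` carries the former H9 on C6, now a methyl carbon, while sulfur sits directly on a double bond. Reading the two drawings against each other gives the whole bookkeeping of the step. H9-C9 breaks and H9-C6 forms. C9-C5 rises to a double bond and C5-C8 drops to a single bond. C8-C7 rises to a double bond and C7-C6 drops to a single bond. The hydrogen thus passes from one end of a five-carbon chain to the other, and both double bonds move over by one position, so that the diene ends up next to sulfur.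

The saddle point of this step and the minima on both sides of it were optimised at B3LYP-D3(BJ)/def2-SVP; the two remaining levels are single points on those geometries. How high is the barrier for this hydrogen shift, and how does the number differ among the three levels? What does moving the diene next to sulfur give in energy? One convention comes before the numbers: unless something else is named, an energy here is an electronic energy at B3LYP-D3(BJ)/def2-SVP in the gas phase, and a barrier is counted from the reactant at its lowest located minimum.

For the barrier, on the geometries optimised at B3LYP-D3(BJ)/def2-SVP, the saddle point's and those of the minima on both sides, the barrier in electronic energy above the reactant at its lowest located minimum in the gas phase comes to 35.2 kcal/mol at B3LYP-D3(BJ)/def2-SVP, 39.3 kcal/mol at M06-2X/6-311+G(d,p) and 39.8 kcal/mol at ωB97X-D/6-311+G(d,p).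

The reaction energy is taken at the same three levels. The geometry's own level yields a -3.1 kcal/mol reaction energy in electronic energy between the separate, relaxed molecules of the two sides at B3LYP-D3(BJ)/def2-SVP in the gas phase. The first single point has a -1.2 kcal/mol reaction energy in electronic energy between the separate, relaxed molecules of the two sides at M06-2X/6-311+G(d,p)//B3LYP-D3(BJ)/def2-SVP in the gas phase. The second single point has a -1.2 kcal/mol reaction energy in electronic energy between the separate, relaxed molecules of the two sides at ωB97X-D/6-311+G(d,p)//B3LYP-D3(BJ)/def2-SVP in the gas phase.

The shifts of the barrier against the geometry's own level come in the same order. In electronic energy in the gas phase, the change from B3LYP-D3(BJ)/def2-SVP to M06-2X/6-311+G(d,p)//B3LYP-D3(BJ)/def2-SVP raises the barrier, counted from the reactant at its lowest located minimum, by 4.1 kcal/mol. In electronic energy in the gas phase, the change from B3LYP-D3(BJ)/def2-SVP to ωB97X-D/6-311+G(d,p)//B3LYP-D3(BJ)/def2-SVP raises the barrier, counted from the reactant at its lowest located minimum, by 4.6 kcal/mol.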